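Question: what barrier do two kinds of calculation give for the step `[CH:6]#[N+:2][CH2-:5].C[C:3]#[C:7]c1ccoc1>>C[C:3]1=[C:7](c2ccoc2)[CH2:5][N:2]=[CH:6]1`, where does this step stand among the steps of its class, and what is to be allowed for on a next step of that class?

In the alkyne `C[C:3]#[C:7]c1ccoc1`, C3 carries a methyl group and C7 a furan ring, bound through a ring carbon that is not next to the oxygen; in `[CH:6]#[N+:2][CH2-:5]`, C6 carries one hydrogen and C5 two. The step drawn here, read from left to right, is a 1,3-dipolar cycloaddition of a nitrile ylide to an alkyne. N2 stands between C6 and C5 with a formal positive charge, and the formal negative charge lies on C5. C6-C3 forms, joining the hydrogen-bearing end to the methyl-bearing carbon, and C5-C7 forms, joining the methylene end to the furan-bearing carbon. C3-C7, a triple bond in the alkyne, is a double bond in the product. What is new in the product is an uncharged five-membered ring of C3, C7, C5, N2 and C6, in which C6 bears a double bond to N2 and C5 is a ring methylene.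

On geometries from B3LYP-D3(BJ)/def2-SVP throughout: electronic energies in the gas phase, with barriers from the separated molecules. Between B3LYP/def2-SVP and B3LYP-D3(BJ)/def2-SVP this step's barrier moves by -6.3 kcal/mol: from 15.7 kcal/mol to 9.4 kcal/mol. Of its class 143 steps are computed alike: for them that move has a median of -6.3 kcal/mol, and eight of ten lie between -9.1 kcal/mol and -5.2 kcal/mol: this step lies inside that span. The barrier at B3LYP-D3(BJ)/def2-SVP of a next step computed alike is estimated by its barrier at B3LYP/def2-SVP with the class's median added, give or take 2.8 kcal/mol: of the steps counted, eight of ten or more bear that out. Taken as it is, this step's barrier at B3LYP/def2-SVP misses the one at B3LYP-D3(BJ)/def2-SVP by 6.3 kcal/mol; once the median is added the distance is 0.0 kcal/mol (the sum: 9.4 kcal/mol): within the allowance. None of the 143 steps counted is this step.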